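Bonds to make and break in `C[S@@:2](=[O:8])[C:4]1(c2ccco2)CCC[CH2:1]1>>C[S:2][OH:8].c1coc([C:4]2=[CH:1]CCC2)c1`: H1-O8 has to form, and H1-C1 and C4-S2 have to break. As drawn, from left to right, this step is a sulfoxide syn elimination.

The left side is a single molecule, `C[S@@:2](=[O:8])[C:4]1(c2ccco2)CCC[CH2:1]1`, a sulfoxide with a methyl group on sulfur and a saturated five-membered carbon ring as its other sulfur substituent. C4 is the ring carbon bound to S2. It also carries a furan ring, attached through the furan carbon next to the furan oxygen, and it has no hydrogen of its own. C1 is a ring methylene next to C4, and H1 is one of its two hydrogens. O8 is the oxygen on S2, drawn with a double bond to it, and S2 is drawn as a stereocentre. H1 passes from C1 to O8. C4-S2 is lost, and C1-C4 rises to a double bond. The right side is two separate molecules. One is `C[S:2][OH:8]`, where S2 holds the methyl group and a single bond to O8, and O8 holds the former H1. The other is `[CH:1]1=[C:4](c2ccco2)CCC1`, a cyclopentene with the furan ring on C4, and C1, at the other end of the double bond, has one hydrogen.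

Reaction energies are differences between the separate, relaxed molecules of the two sides; all energies are electronic energies in the gas phase; the two levels differ in how the energy is computed, not in the structures: the geometries are those of B3LYP-D3(BJ)/def2-SVP. From B3LYP-D3(BJ)/def2-SVP to B3LYP-D3(BJ)/def2-TZVP this step's reaction energy goes from 8.7 kcal/mol to 12.8 kcal/mol: the reaction energy shifts by +4.1 kcal/mol. Over 121 counted steps of this class, the same change of level shifts the reaction energy by +4.7 kcal/mol in the median, by +2.9 kcal/mol to +6.1 kcal/mol in eight of ten; not among those counted, this step lies inside that span. Given a further step of the class, add 4.7 kcal/mol to its reaction energy at B3LYP-D3(BJ)/def2-SVP to estimate the one at B3LYP-D3(BJ)/def2-TZVP, allowing 1.8 kcal/mol, as far as that span reaches from the median; the margin tells how well the one level can stand in for the other in this class, not how accurate either is. For this step the rule yields 8.7 kcal/mol plus 4.7 kcal/mol, that is 13.4 kcal/mol; at B3LYP-D3(BJ)/def2-TZVP the calculation gives 12.8 kcal/mol; the two values lie 0.6 kcal/mol apart, inside the margin; the rule aside, 4.1 kcal/mol separates the value at B3LYP-D3(BJ)/def2-SVP from the value at B3LYP-D3(BJ)/def2-TZVP.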